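How do I read the bonds in `CC[N+:7](=[CH2:5])[O-:6].C/[N:4]=[CH:9]/CC(F)F>>CC[N:7]1[CH2:5][N:4](C)[C@H:9](CC(F)F)[O:6]1`, and what do I allow for in its barrier?

The two bonds to be made are C5-N4 and O6-C9, and the two double bonds given up are C5-N7 and N4-C9, each of which drops to a single bond. As drawn, from left to right, this step is a 1,3-dipolar cycloaddition of a nitrone to an imine.

Start with the nitrone, `CC[N+:7](=[CH2:5])[O-:6]`. C5 is a methylene end, doubly bonded to N7. N7 carries the formal positive charge, an ethyl group and O6, and O6 carries the formal negative charge, so the molecule is neutral overall. C5, N7 and O6 make up the three-atom unit of the nitrone, and its two ends are C5 and O6.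

The imine, `C/[N:4]=[CH:9]/CC(F)F`, brings the other two reacting atoms. N4 bears a methyl group. C9 bears one hydrogen and a difluoroethyl group, in which a methylene joins C9 to a carbon with two fluorine atoms. As drawn, the methyl group and the difluoroethyl group stand on opposite sides of the N4-C9 double bond.

Each new bond joins one end of the nitrone unit to one atom of the imine: C5 pairs with N4, and O6 pairs with C9. In the transition state the reacting atoms form a ring of five atoms, and the arrangement is exo.

The product, `CC[N:7]1[CH2:5][N:4](C)[C@H:9](CC(F)F)[O:6]1`, has a new saturated ring of five atoms, made up of O6, N7, C5, N4 and C9. N7 and O6 are now neutral, C5 is a methylene between N7 and N4, and C9 is a stereocentre bearing O6, N4, hydrogen and the difluoroethyl group.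

The geometries come from B3LYP-D3(BJ)/def2-SVP; the barriers, electronic energies in the gas phase, count from the separated molecules. From B3LYP/def2-SVP to B3LYP-D3(BJ)/def2-SVP this step's barrier goes from 17.7 kcal/mol to 9.7 kcal/mol: by -8.0 kcal/mol. In its class, 56 steps computed alike, the same change comes to -8.0 kcal/mol in the median and to between -9.1 kcal/mol and -6.7 kcal/mol in eight of ten: this step lies inside that span. The barrier at B3LYP/def2-SVP with the class's median added came within 1.3 kcal/mol of the barrier at B3LYP-D3(BJ)/def2-SVP in eight of ten or more of these steps: allow for as much on a next step of the class. On this step itself 17.7 kcal/mol with the median added gives 9.7 kcal/mol, 0.0 kcal/mol from the 9.7 kcal/mol at B3LYP-D3(BJ)/def2-SVP: within that allowance; taken as it is, the barrier at B3LYP/def2-SVP misses that at B3LYP-D3(BJ)/def2-SVP by 8.0 kcal/mol; this step is itself among the 56 steps counted.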